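Which bonds have to be made and broken in `C[C:2]([CH:1]=[C:4]=O)=[C:7](C)C>>C[C:2]12[C:4](=O)[CH:1]1[C:7]2(C)C`, and how high is the barrier of this step?

The bonds that change in this step: two carbon-carbon bonds form and two carbon-carbon double bonds become single bonds; the members of its class, steps that start from one molecule, drawn from a public data set and recomputed here, share this pattern. The class takes in which changing bonds share an atom and leaves out all else in a structure; in size the members go up to 9 non-hydrogen atoms.

Two bonds have to be made, C2-C4 and C7-C1, between atoms that share no bond in the reactant. Nothing breaks outright: C2-C7 drops to a single bond, and C1-C4 drops to a single bond. To see where these bonds lie, read the reactant as an open chain of four carbons, C7, C2, C1 and C4, ending in an oxygen. It is a ketene: C4 has a double bond to the oxygen and a double bond to C1, and it carries no other group. C1 bears one hydrogen and is joined to C2 by a single bond. C2 bears one methyl group and C7 bears two. Along this chain, C2-C4 spans C1, and C7-C1 spans C2, so each new bond closes a three-membered ring. The product is a bicyclic ketone whose two new rings, one of C1, C2 and C4 and one of C1, C2 and C7, share the bond between C1 and C2. C1 and C2 are each bonded to all three other ring atoms, and C4 is now a ring carbonyl carbon.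

The two barriers told here count from the minimum at the reactant end of the path; in this class one molecule passes through the saddle point; all at B3LYP-D3(BJ)/def2-SVP in the gas phase, the geometries and harmonic frequencies too. No vibration is ever at rest; what all of them keep at absolute zero is the zero-point energy, and its change enters the barrier. This step's barrier is 59.0 kcal/mol in electronic energy and 57.3 kcal/mol with zero-point energy: a correction of -1.7 kcal/mol. 45 steps counted for the class: a median correction of -1.7 kcal/mol, four in five between -2.5 kcal/mol and -0.2 kcal/mol; this step's correction lies inside that range. With 1.7 kcal/mol taken off, the electronic barrier met the barrier with zero-point energy within 1.5 kcal/mol in at least four of five counted steps; the same serves for a further step of the class. Here: 59.0 kcal/mol less 1.7 kcal/mol leaves 57.3 kcal/mol, against 57.3 kcal/mol computed: 0.0 kcal/mol apart, inside the margin.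

How often such an estimate holds was counted on some computed cases of the class; for further cases it may hold less often.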